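Which bonds are new, which are gone, and what stands at the reacting atoms in the step `COC(=O)[c:6]1oc(=O)[cH:9][cH:5][cH:8]1.OC[C:2]#[CH:1]>>COC(=O)[C@@:6]12OC(=O)[C@@H:9]([CH:5]=[CH:8]1)[C:2](CO)=[CH:1]2`?

As drawn, from left to right, this step is a Diels-Alder reaction of a 2-pyrone with an alkyne.

C6 of the pyrone carries the methyl ester group and is bonded to the ring oxygen and to C8, which bears a hydrogen. C9 stands at the other end of the four-carbon run C6, C8, C5, C9; it bears a hydrogen and is bonded to the ring carbonyl carbon, which links back to the ring oxygen. The six-membered ring is drawn with C8-C6 and C9-C5 as double bonds and C5-C8 as a single bond. The second molecule is a small alkyne alcohol: C1 is its terminal carbon and bears a hydrogen, C2 bears the hydroxymethyl group, and C2-C1 is the triple bond. The product side holds one bicyclic molecule. Two bonds form, C9-C2 and C6-C1, and no bond breaks as drawn. C1, with its hydrogen, is now attached to the ester-bearing C6, while C2, with its hydroxymethyl group, is attached to C9. C8-C6 and C9-C5 each drop to a single bond, C5-C8 rises to a double bond, and C2-C1 is drawn as a double bond in the product. C6 and C9 are the bridgeheads, joined by three bridges of two atoms each: C8 and C5, C1 and C2, and the ring oxygen with the carbonyl carbon.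

Each reaction energy is taken between the separate, relaxed molecules of the two sides; the comparison is of electronic energies in the gas phase; one set of geometries, optimised at B3LYP-D3(BJ)/def2-SVP, serves both levels.

At B3LYP/def2-SVP this step's reaction energy is -27.9 kcal/mol; at B3LYP-D3(BJ)/def2-SVP it is -36.7 kcal/mol: a shift of -8.8 kcal/mol.

In this class, with 389 steps counted, shifts run from -10.6 kcal/mol to -7.8 kcal/mol in eight cases of ten, with a median of -9.0 kcal/mol; among those counted, this step lies inside that span.

With a further step of this class in hand, take 9.0 kcal/mol off the value at B3LYP/def2-SVP, and the result estimates its reaction energy at B3LYP-D3(BJ)/def2-SVP, give or take 1.6 kcal/mol, that span's farthest reach from its median; the margin is on the shift between the two levels alone, not on how accurate either level is.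

For this step the rule yields -27.9 kcal/mol less 9.0 kcal/mol, that is -36.9 kcal/mol; the value computed at B3LYP-D3(BJ)/def2-SVP is -36.7 kcal/mol; 0.2 kcal/mol apart, inside the margin.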